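The forecaster saw the structures, the bonds that change, the level, the medium and what was asked; it saw no number of the calculation. So what can anyone read from the drawing alone? The step in question is `Fc1ccc([N:5]=[N+:3]=[N-:4])cc1.COC(=O)C[C:6]#[CH:9]>>COC(=O)C[c:6]1[n:5](-c2ccc(F)cc2)[n:3][n:4][cH:9]1`. The step drawn here, read from left to right, is a 1,3-dipolar cycloaddition of an azide to an alkyne. Partner A is `[N-:4]=[N+:3]=[N:5]c1ccc(F)cc1`, which bears N3, N4 and N5, and partner B is `[CH:9]#[C:6]CC(=O)OC`, which bears C6 and C9.

Start with the connections. N5 carries the fluorophenyl ring, N3 stands between N5 and N4, and N4 is the free end of the azide chain. C9 is the alkyne carbon that bears the hydrogen, and C6 carries the methylene arm that ends in the ester group. N5-C6 and N4-C9 are the bonds that form. The product holds a five-membered ring. All of that is plain from the drawing. What does it leave open? It leaves open how long the two forming bonds are at the saddle point, where that point stands on the path, and how high it lies.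

The forecaster mistook N4 for the most nucleophilic end of the azide, which is in fact the substituted nitrogen N5, and reasoned that C9 would be the most accessible alkyne carbon. It expected N4-C9 to be the shorter forming bond. The forecaster thought that N5 should meet C6 with the aryl ring on one atom and the ester arm on the other. The forecaster judged that the ester would polarize the triple bond only weakly across its methylene. N5-C6 should then be the longer forming bond. The forecaster pictured both forming bonds still long and both partners already bent. It concluded that the transition state should be central. On the barrier, the forecaster reasoned that neither the ring fluorine nor the remote ester would speed the step much. It concluded that the electronic barrier above the weakly bound complex should be that of a largely unactivated pair.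

Now the calculation, one question at a time. Is there one event to speak of, or several? Along the path the bonds change in one stage, through a saddle point with a single imaginary frequency of 432i cm-1. How long are the forming bonds there? The optimised structure has N5-C6 at 2.27 Å at the transition state; the forecast of 2.30 Å for N5-C6 turned out 0.03 Å too long, which counts as a hit. For the other new bond the same structure has N4-C9 at 2.08 Å. The forecast of 2.15 Å for N4-C9 turned out 0.07 Å too long, which counts as a hit. How is the stretching in the imaginary mode shared out? N5-C6 makes up 34% of the stretching of the two forming bonds in the imaginary mode, and N4-C9 makes up 66% of the stretching of the two forming bonds in the imaginary mode.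

A length leaves open how much bonding is present, and that question needs another measure. By bond order is meant the Wiberg bond order in the IAO basis, by charge the IAO charge, at B3LYP-D3(BJ)/def2-SVP. The saddle point shows N5-C6 with a bond order of 0.24 at the transition state and N4-C9 with a bond order of 0.34. What of the bonds that the partners bring with them? The same structure has N3-N4 with a bond order of 2.10 and C6-C9 with a bond order of 2.52. How far has each forming bond come on its way to the product? N5-C6 has made 20% of its change in bond order, and N4-C9 has made 25% of its change in bond order. On average the two forming bonds stand at 23% of their change in bond order, with a synchronicity of 0.88 at the transition state. The blind forecast that the transition state would be central does not hold: the transition state is early.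

Has charge moved between the partners by this point? Partner B has given up 0.05 e of charge at the transition state, and partner A has taken up 0.05 e of charge at the transition state. The frontier orbitals belong beside that question. The gap from the HOMO of partner A to the LUMO of partner B at B3LYP-D3(BJ)/def2-SVP, 6.4 eV, is larger than the gap from the HOMO of partner B to the LUMO of partner A at B3LYP-D3(BJ)/def2-SVP, 6.1 eV.

What remains to be known is the cost. Unless the sentence names something else, read every energy as electronic energy at ωB97M-V/def2-TZVP on geometries from B3LYP-D3(BJ)/def2-SVP in the gas phase and every barrier as measured from the complex of the two partners. How is the cost of reaching the saddle point divided? The 19.3 kcal/mol of electronic energy to distort partner A, the 9.1 kcal/mol of electronic energy to distort partner B and the electronic interaction energy of -17.5 kcal/mol between them add up to the barrier of 10.9 kcal/mol in electronic energy above the separated molecules at B3LYP-D3(BJ)/def2-SVP in the gas phase. Where does the path end? It ends at the product, with a reaction energy of -66.2 kcal/mol at ωB97M-V/def2-TZVP//B3LYP-D3(BJ)/def2-SVP in the gas phase, in electronic energy, between the minima at the two ends of the path. And how high is the climb from the complex itself? The calculation gives a barrier of 25.2 kcal/mol at ωB97M-V/def2-TZVP//B3LYP-D3(BJ)/def2-SVP in the gas phase, in electronic energy, above the complex of the two partners. The blind forecast of 24.0 kcal/mol for the barrier in electronic energy above the complex of the two partners at ωB97M-V/def2-TZVP//B3LYP-D3(BJ)/def2-SVP in the gas phase turned out 1.2 kcal/mol too low, which counts as a hit.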